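As drawn, the two partners are `C[C:9]#[N+:7][CH2-:1]` and `C/[CH:5]=[CH:4]\C1OCCO1`. In the first, C1 is a methylene end with two hydrogens and a formal negative charge, and it is bonded to N7, which bears a formal positive charge. N7 is triple-bonded to C9, and C9 carries a methyl group. In the second, C4 and C5 are joined by a double bond. C5 carries a methyl group, while C4 carries a ring with two oxygen atoms. That ring has five members.

Either end of the C9, N7, C1 unit can meet either alkene carbon, which gives a fork with two ways of closing a ring. Path 1 is `C[C:9]#[N+:7][CH2-:1].C/[CH:5]=[CH:4]\C1OCCO1>>C[C:9]1=[N:7][CH2:1][C@H:4](C2OCCO2)[C@@H:5]1C`: C9-C5 forms and C1-C4 forms. Path 2 is `C[C:9]#[N+:7][CH2-:1].C/[CH:5]=[CH:4]\C1OCCO1>>C[C:9]1=[N:7][CH2:1][C@H:5](C)[C@@H:4]1C1OCCO1`: here the new bonds are C9-C4 and C1-C5. Two bonds form on each path, N7-C9 drops from a triple to a double bond, and C4-C5 drops to a single bond. In the product of path 1, the ring with two oxygens stands on the carbon bonded to C1 and the methyl group on the carbon bonded to C9. In the product of path 2, these places are swapped.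

The forecaster reasoned that the ring on C4 would withdraw electron density and that the methyl group on C5 would donate it. It reasoned that C9 should be the most nucleophilic site of the first partner. It judged that this bias would pair C9 with C5 and C1 with C4. The forecaster argued that the methyl group on C9 should stay clear of the large ring on C4. It reasoned that path 2 would force these two groups together across a forming bond. The forecaster expected that path 1 would have the lower barrier.

Energies are given in electronic energy at ωB97M-V/def2-TZVP//B3LYP-D3(BJ)/def2-SVP in the gas phase and a barrier is counted from the separated molecules, unless something else is named. The blind forecast that path 1 would have the lower barrier does not hold: the barrier in electronic energy above the separated molecules at ωB97M-V/def2-TZVP//B3LYP-D3(BJ)/def2-SVP in the gas phase on path 1, 5.1 kcal/mol, and that on path 2, 4.5 kcal/mol, are about the same. Placed side by side, the barrier in electronic energy above the separated molecules at ωB97M-V/def2-TZVP//B3LYP-D3(BJ)/def2-SVP in the gas phase of path 2 and that of path 1 lie 0.6 kcal/mol apart, which counts as about the same. Path 2 and path 1 lie too close to name a winner.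

What do the two saddle points have in common, and where do they part? By bond order is meant the Wiberg bond order in the IAO basis, by charge the IAO charge, at B3LYP-D3(BJ)/def2-SVP. The transition state is early in both paths. Within each path, the two new bonds can be compared with each other. C9-C5 and C1-C4 are about equally far along at the transition state of path 1, and C1-C5 and C9-C4 are about equally far along at the transition state of path 2. The two paths are about the same in the mean share of their change in bond order that the two forming bonds have made and the synchronicity, all at the transition state.

Charge is the next question, at the atoms C9 and C1. The charge on C9 at the transition state of path 1, 0.04 e, is more negative than that at the transition state of path 2, 0.07 e. The charge on C1 at the transition state of path 2, -0.27 e, is more negative than that at the transition state of path 1, -0.24 e. Among the alkene carbons, the calculation places C5 with a charge of -0.12 e at the transition state of path 1 and C4 with a charge of -0.20 e. The other ring closure shows C4 with a charge of -0.18 e at the transition state of path 2 and C5 with a charge of -0.15 e.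

The two ring products remain to be compared with the starting molecules. For these, the reaction energy in electronic energy between the separate, relaxed molecules of the two sides at ωB97M-V/def2-TZVP//B3LYP-D3(BJ)/def2-SVP in the gas phase on path 1, -80.3 kcal/mol, and that on path 2, -80.1 kcal/mol, are about the same. The method behind the geometries comes to a 1.9 kcal/mol barrier in electronic energy above the separated molecules at B3LYP-D3(BJ)/def2-SVP in the gas phase on path 1. Beside it stands a 0.9 kcal/mol barrier in electronic energy above the separated molecules at B3LYP-D3(BJ)/def2-SVP in the gas phase on path 2.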